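I start where the forecaster started. The forecaster pictured a single sigmatropic shift through a six-membered array in a chair. I check that against the drawing. The reactant is `CN(C)[C:1]([O:2][C@@H:7](C(F)F)[CH:3]=[CH2:9])=[CH2:6]`. C1 carries the dimethylamino group, the oxygen O2 and the methylene end C6. O2 is tied to C7. C7 bears the difluoromethyl group and the vinyl unit made of C3 and C9. The product is `CN(C)[C:1](=[O:2])[CH2:6][CH2:9]/[CH:3]=[CH:7]/C(F)F`. So C6-C9 forms. O2-C7 breaks. C1-O2 rises to a double bond, and so does C7-C3. C6-C1 drops to a single bond, and C3-C9 does the same. The ring atoms are C1, O2, C7, C3, C9 and C6. Six atoms. Good.

Now the forecaster's weighing. The forecaster reasoned that the dimethylamino group on C1 pushes density into the enol ether carbon. It reasoned that this steadies positive character at C1 while the carbonyl develops. The shift should therefore be easier than that of the parent allyl vinyl ether. The forecaster thought the same push would advance the carbon-oxygen cleavage relative to the carbon-carbon formation. The difluoromethyl group on C7 was expected to work the other way. The forecaster argued that it pulls density from the carbon losing its oxygen, so it should add something back to the barrier. The ordered ring should cost some entropy as well. The chair itself was expected to carry no penalty of note. The forecaster concluded that the forming bond should still be long and that the breaking bond should be clearly stretched. To the forecaster the arrangement would look neither reactant-like nor product-like.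

That is the expectation. Now I walk the computed path. Geometry comes before energy, and the path runs in one stage. I take the breaking bond. The optimised reactant minimum has an O2-C7 distance of 1.43 Å at the reactant end of the path. At the saddle point I find an O2-C7 distance of 1.83 Å at the transition state. On that stretch, the forecast of 1.95 Å for O2-C7 came out 0.12 Å too long, which counts as a hit. Next the forming bond. The same saddle point carries a C6-C9 distance of 2.36 Å, and the path closes with a C6-C9 distance of 1.55 Å at the product end of the path. The blind forecast of 2.30 Å for C6-C9 at the transition state came out 0.06 Å too short, which counts as a hit.

Now the height. I need a convention, and I fix it once: what follows is free energy (low modes after Grimme, 1 M) at ωB97M-V/def2-TZVP on geometries from B3LYP-D3(BJ)/def2-SVP in the gas phase wherever nothing else is named, with each barrier counted from the minimum at the reactant end of the path. I keep the geometry and change the functional. With the saddle point and the minima on both sides kept as optimised at B3LYP-D3(BJ)/def2-SVP, the barrier in free energy (low modes after Grimme, 1 M) above the minimum at the reactant end of the path in the gas phase comes to 18.8 kcal/mol at B3LYP-D3(BJ)/def2-SVP, 18.0 kcal/mol at B3LYP-D3(BJ)/6-31G(d), 19.4 kcal/mol at PBE0-D3(BJ)/def2-TZVP, 23.7 kcal/mol at ωB97X-D/def2-TZVP and 23.8 kcal/mol at ωB97M-V/def2-TZVP. The figure to judge is a barrier in free energy (low modes after Grimme, 1 M) above the minimum at the reactant end of the path at ωB97M-V/def2-TZVP//B3LYP-D3(BJ)/def2-SVP in the gas phase that comes to 23.8 kcal/mol. For this climb, the blind forecast of 24.0 kcal/mol for the barrier in free energy (low modes after Grimme, 1 M) above the minimum at the reactant end of the path at ωB97M-V/def2-TZVP//B3LYP-D3(BJ)/def2-SVP in the gas phase came out 0.2 kcal/mol too high, which counts as a hit. At the far end, the calculation returns a -32.5 kcal/mol reaction energy in free energy (low modes after Grimme, 1 M) between the minima at the two ends of the path at ωB97M-V/def2-TZVP//B3LYP-D3(BJ)/def2-SVP in the gas phase.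

One question remains. Where on the path does the saddle point sit? I need bond orders. Another convention comes in here: charges are IAO charges and bond orders are Wiberg bond orders in the IAO basis, at B3LYP-D3(BJ)/def2-SVP. The two central bonds show a C6-C9 bond order of 0.32 at the transition state and an O2-C7 bond order of 0.48. I turn these into progress. C6-C9 has covered 32% of the way to its product bond order. O2-C7 has covered 48% of the way to its product bond order. I also note that on average the two forming and breaking bonds stand at 40% of their change in bond order. As to position, the blind forecast that the transition state would be central does not hold: this is an early transition state.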